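Student: How high is the barrier in `C[C:7](C)=[S:2].C[C:5]1(C(F)(F)F)[O:9][O:6]1>>C[C:7](C)=[S:2]=[O:9].C[C:5](C(F)(F)F)=[O:6]`, and what does its transition state look like?

Tutor: The forecaster reasoned that S2 would act as the nucleophile and that it would attack O9 of the three-membered peroxide ring along the axis of the weak O9-O6 bond. The electrons were expected to flow in one push from a sulfur lone pair into the antibonding orbital of that peroxide bond. The trifluoromethyl group on C5 was thought to pull electron density out of the ring and to make O9 a better electrophile. The two methyl groups on C7 were thought to push electron density toward S2. In the forecaster's view both effects should make the step strongly exothermic. The forecaster concluded that the transition state should be early. It inferred that the barrier should be low. It reasoned that the peroxide bond should be stretched at that point and that the forming S2-O9 bond should still be long.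

Now let us go slowly through the drawing, and then through the calculation, one thing at a time.

The step drawn here, read from left to right, is an oxidation of a thiocarbonyl compound at sulfur to a sulfine by a dioxirane.

Partner A is `C[C:7](C)=[S:2]`, which bears S2 and C7, and partner B is `C[C:5]1(C(F)(F)F)[O:9][O:6]1`, which bears C5, O6 and O9.

Partner B is a three-membered ring of C5, O6 and O9, and C5 also carries a methyl group and the trifluoromethyl group. Partner A has S2 doubly bonded to C7, and C7 carries two methyl groups. Compare the two sides of the arrow. S2-O9 forms, O9-O6 breaks and O9-C5 breaks, so O9 leaves the ring and ends up on sulfur. O6 stays on C5, and O6-C5 rises to a double bond. All three drawn changes meet at O9, and the question is how far each has gone at the saddle point.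

Distances are the plainest place to begin. Take O9-O6, the peroxide bond, where the calculation has O9-O6 at 1.51 Å at the reactant end of the path and O9-O6 at 1.77 Å at the transition state. The forecast of 1.85 Å for O9-O6 is 0.08 Å longer than the calculated value and counts as a hit.

Now the new bond to sulfur. The optimised structures have S2-O9 at 1.52 Å at the product end of the path and S2-O9 at 2.36 Å at the transition state. For this forming bond, the forecast of 2.25 Å for S2-O9 is 0.11 Å shorter than the calculated value and counts as a hit.

The remaining ring bond has its own pair of distances, O9-C5 at 1.38 Å at the reactant end of the path and O9-C5 at 1.39 Å at the transition state.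

Distances are one measure, and there is a second one. The bond orders are of Wiberg's kind, in the IAO basis and the charges are IAO charges, at B3LYP-D3(BJ)/def2-SVP. The saddle point has a bond order of 0.31 for S2-O9 at the transition state, a bond order of 0.63 for O9-O6 and a bond order of 0.92 for O9-C5. Beside them stand a bond order of 1.02 for O6-C5 and a bond order of 1.79 for C7-S2. The bond order of O9-O6 at the transition state, 0.63, is smaller than that of O9-C5, 0.92.

How far has each bond come, then? S2-O9 stands at 25% of its change in bond order at the transition state, while O9-O6 stands at 34% of its change in bond order. O9-C5 stands at 2% of its change in bond order, and at the transition state, O9-C5 is less advanced than O9-O6. On average the three forming and breaking bonds stand at 20% of their change in bond order at the transition state. As to the look of the saddle point, the blind forecast that the transition state would be early holds: the saddle point is early.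

Charges can be read in the same way, one atom at a time. On sulfur the calculation has S2 with a charge of -0.09 e at the reactant end of the path and S2 with a charge of 0.14 e at the transition state. The oxygen in transit has O9 with a charge of -0.21 e at the reactant end of the path and O9 with a charge of -0.31 e at the transition state. Its ring neighbour has O6 with a charge of -0.23 e at the reactant end of the path and O6 with a charge of -0.36 e at the transition state. The ring carbon completes the set, with C5 with a charge of 0.39 e at the reactant end of the path and C5 with a charge of 0.40 e at the transition state. Counted by molecule, partner A has given up 0.33 e of charge at the transition state, and partner B has taken up 0.33 e of charge at the transition state.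

Now for the energies, which is where your question began. Unless something else is named, an energy here is an electronic energy at PBE0-D3(BJ)/def2-TZVP on geometries from B3LYP-D3(BJ)/def2-SVP in the gas phase and a barrier is counted from the complex of the two partners.

The frontier orbitals of the two partners come in here. Partner A offers the HOMO of partner A at -5.8 eV at B3LYP-D3(BJ)/def2-SVP, and partner B offers the LUMO of partner B at -1.4 eV at B3LYP-D3(BJ)/def2-SVP. The opposite pairing has the HOMO of partner B at -8.2 eV at B3LYP-D3(BJ)/def2-SVP and the LUMO of partner A at -1.9 eV at B3LYP-D3(BJ)/def2-SVP. The gap from the HOMO of partner B to the LUMO of partner A at B3LYP-D3(BJ)/def2-SVP, 6.3 eV, is larger than the gap from the HOMO of partner A to the LUMO of partner B at B3LYP-D3(BJ)/def2-SVP, 4.4 eV.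

For the whole step, the calculation arrives at a reaction energy that comes to -62.0 kcal/mol between the minima at the two ends of the path, in electronic energy at PBE0-D3(BJ)/def2-TZVP//B3LYP-D3(BJ)/def2-SVP in the gas phase.

And the climb to the saddle point, the height you asked about?

Keeping the structures of the saddle point and of the minima on both sides as B3LYP-D3(BJ)/def2-SVP gave them, the barrier in electronic energy above the complex of the two partners in the gas phase is 1.9 kcal/mol at B3LYP-D3(BJ)/def2-SVP, 13.8 kcal/mol at M06-2X/6-31G(d), 13.3 kcal/mol at M06-2X/def2-TZVP, 5.1 kcal/mol at PBE0-D3(BJ)/def2-SVP and 4.8 kcal/mol at PBE0-D3(BJ)/def2-TZVP. The blind forecast of 9.0 kcal/mol for the barrier in electronic energy above the complex of the two partners at PBE0-D3(BJ)/def2-TZVP//B3LYP-D3(BJ)/def2-SVP in the gas phase lies 4.2 kcal/mol over the calculated value.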